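`[C-:5]#[O+:9].[H]/N=[C:2](/N)[CH3:7]`

C2 of the organic reactant carries three groups: the methyl carbon C7, an amino group and an imine nitrogen with its hydrogen. The other reactant is carbon monoxide, whose carbon C5 bears a formal negative charge and whose oxygen O9 bears a formal positive one. The step as drawn is `[C-:5]#[O+:9].[H]/N=[C:2](/N)[CH3:7]>>[H]/N=[C:2](/N)[C:5](=[O:9])[CH3:7]`. Reading across the arrow, the methyl group leaves C2 and ends up on C5, and C5 now stands between C2 and C7. C7-C5 and C2-C5 form, and C7-C2 breaks. C5-O9, a triple bond as drawn in the reactant, is a double bond as drawn in the product. At the saddle point, C2, C5 and C7 form a three-membered ring, and O9 lies outside it. The saddle point and the minima on both sides were optimised at B3LYP-D3(BJ)/def2-SVP, and every other level here is a single point on those structures. How high is the barrier at the level of the optimisation, and what do B3LYP/def2-SVP and M06-2X/def2-TZVP give for this saddle point? Energies are given in electronic energy at B3LYP-D3(BJ)/def2-SVP in the gas phase, unless something else is named, and a barrier is counted from the separated molecules. The calculation finds a 76.8 kcal/mol barrier in electronic energy above the separated molecules at B3LYP-D3(BJ)/def2-SVP in the gas phase. The first single point yields a 79.9 kcal/mol barrier in electronic energy above the separated molecules at B3LYP/def2-SVP//B3LYP-D3(BJ)/def2-SVP in the gas phase. With another functional and another basis set, the second single point yields an 83.3 kcal/mol barrier in electronic energy above the separated molecules at M06-2X/def2-TZVP//B3LYP-D3(BJ)/def2-SVP in the gas phase. How far does each single point lie from the level of the optimisation? Set against B3LYP-D3(BJ)/def2-SVP, B3LYP/def2-SVP//B3LYP-D3(BJ)/def2-SVP raises the barrier, counted from the separated molecules, by 3.1 kcal/mol, both in electronic energy in the gas phase. Set against B3LYP-D3(BJ)/def2-SVP, M06-2X/def2-TZVP//B3LYP-D3(BJ)/def2-SVP raises the barrier, counted from the separated molecules, by 6.6 kcal/mol, both in electronic energy in the gas phase.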